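Two bonds have to be made in `CO[c:3]1[cH:2][cH:4]o[cH:9]1.C1COC([CH:5]=[O:7])O1>>CO[C:3]1=[CH:2][C@H:4]2O[C@@H:9]1[O:7][C@@H:5]2C1OCCO1`: C4-C5 and C9-O7. C4 and C9 are the two ring carbons joined to the ring oxygen of `CO[c:3]1[cH:2][cH:4]o[cH:9]1`, and the methoxy group stands on C3. C5 and O7 are the carbon and the oxygen of the aldehyde group of `O=CC1OCCO1`. The ring oxygen stays bonded to C4 and C9, so it ends as a bridge in the product.

What becomes of the old bonds? None of them has to break outright. C5-O7 drops to a single bond, C4-C2 and C3-C9 drop to single bonds, and C2-C3 rises to a double bond.

The step drawn here, read from left to right, is a hetero-Diels-Alder reaction of a diene with a heterodienophile.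

On which structures do the energies rest? The saddle point and the minima on both sides were optimised at B3LYP-D3(BJ)/def2-SVP, and every other level here is a single point on those structures. At the saddle point the reacting atoms form a ring of six atoms, and the shape is exo.

What does each of the three other levels do to the barrier, and what barrier does each give? The level is B3LYP-D3(BJ)/def2-SVP in the gas phase, the energies are given in electronic energy and a barrier is counted from the separated molecules, unless something else is named.

Start with a change of basis set alone. Set against B3LYP-D3(BJ)/def2-SVP, B3LYP-D3(BJ)/6-31G(d)//B3LYP-D3(BJ)/def2-SVP lowers the barrier, counted from the separated molecules, by 1.2 kcal/mol; both barriers are in electronic energy in the gas phase. With the basis set kept and the functional changed, set against B3LYP-D3(BJ)/def2-SVP, PBE0-D3(BJ)/def2-SVP//B3LYP-D3(BJ)/def2-SVP lowers the barrier, counted from the separated molecules, by 3.8 kcal/mol; both barriers are in electronic energy in the gas phase. With one more functional on that same basis set, set against B3LYP-D3(BJ)/def2-SVP, ωB97X-D/def2-SVP//B3LYP-D3(BJ)/def2-SVP raises the barrier, counted from the separated molecules, by 1.7 kcal/mol; both barriers are in electronic energy in the gas phase.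

How high, then, is each barrier? The geometry's own level gives a barrier of 17.8 kcal/mol at B3LYP-D3(BJ)/def2-SVP in the gas phase, in electronic energy, above the separated molecules. The change of basis set leaves a barrier of 16.6 kcal/mol at B3LYP-D3(BJ)/6-31G(d)//B3LYP-D3(BJ)/def2-SVP in the gas phase, in electronic energy, above the separated molecules. The next level comes to a barrier of 14.0 kcal/mol at PBE0-D3(BJ)/def2-SVP//B3LYP-D3(BJ)/def2-SVP in the gas phase, in electronic energy, above the separated molecules. For the last one, the calculation has a barrier of 19.5 kcal/mol at ωB97X-D/def2-SVP//B3LYP-D3(BJ)/def2-SVP in the gas phase, in electronic energy, above the separated molecules.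

What remains is the balance between the two ends of the step. The geometry's own level has a reaction energy of -4.1 kcal/mol at B3LYP-D3(BJ)/def2-SVP in the gas phase, in electronic energy, between the separate, relaxed molecules of the two sides. The change of basis set leaves a reaction energy of -6.0 kcal/mol at B3LYP-D3(BJ)/6-31G(d)//B3LYP-D3(BJ)/def2-SVP in the gas phase, in electronic energy, between the separate, relaxed molecules of the two sides. The next level comes to a reaction energy of -12.5 kcal/mol at PBE0-D3(BJ)/def2-SVP//B3LYP-D3(BJ)/def2-SVP in the gas phase, in electronic energy, between the separate, relaxed molecules of the two sides. The last one closes the round with a reaction energy of -8.5 kcal/mol at ωB97X-D/def2-SVP//B3LYP-D3(BJ)/def2-SVP in the gas phase, in electronic energy, between the separate, relaxed molecules of the two sides.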